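What remains of the carbon-chlorine bond at the transition state of this step? Look at the reaction as drawn: `c1c(Cl)c(c(Cl)cc1C(F)(F)F)-n1ncc([c:5](c1=O)[Cl:3])N1CCN(CC1)c1ccc(C(F)(F)F)cn1.c1(cc[c:4](cc1)[O-:9])F>>c1c(N2CCN(CC2)c2[c:5]([O:9][c:4]3ccc(F)cc3)c(=O)n(-c3c(cc(C(F)(F)F)cc3Cl)Cl)nc2)ncc(C(F)(F)F)c1.[Cl-:3]`

In kind, the step is an attack of an anionic nucleophile at a halogen-bearing aromatic carbon.

Now read the structures as you would at the board. The substrate has a six-membered ring with two adjacent nitrogens. One of those nitrogens bears an aryl ring with two chlorines and a trifluoromethyl group. Go round the ring from that nitrogen and you meet the carbonyl carbon, then C5, which bears Cl3, then the carbon that bears a piperazine nitrogen. The other piperazine nitrogen carries a pyridine ring with a second trifluoromethyl group. The 4-fluorophenoxide has its negative charge on O9, and O9 is bonded to C4 of its ring.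

What has to change? C5-O9 forms and C5-Cl3 breaks, and the chlorine appears on the product side as chloride. That leaves you with open questions. How long are these two bonds at the transition state? How far has each one changed there? Which partner gives up charge? What is the barrier?

Take the lengths. The substrate has C5-Cl3 at 1.72 Å in the path's first minimum. Against that stands C5-O9 at 1.84 Å and C5-Cl3 at 1.74 Å at the saddle. On the other side of the step you find C5-O9 measuring 1.38 Å at the path's end.

Next, the bonding. GFN2-xTB provided the Wiberg bond orders and the charges. What remains of the carbon-chlorine bond, then? The computation yields a C5-Cl3 bond order of 0.96 at the saddle, beside a C5-O9 bond order of 0.43. And the bond from O9 to its own ring? There you find a C4-O9 bond order of 1.19.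

Which partner gives? The 4-fluorophenoxide has given up charge at the saddle point, and the substrate has taken up charge at the transition state.

Now for the energies. The neural network potential OrbMol v2 provided the geometries and energies. Gas-phase electronic energy is meant, counted from the two partners' complex, save where noted. How high is the step? You face a barrier of 17.8 kcal/mol. And its balance? The step comes out with a -22.8 kcal/mol reaction energy, between the path's two minima, the products staying together as one complex. The path was traced from one initial conformer. The potential imitates ωB97M-V with def2-TZVPD. The energy of the saddle point was lowered by three tenths of a kcal/mol, a shift fitted to DFT on related steps.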